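The reactant `Fc1cc(F)cc([C:3]2=[CH:9][CH:4]=[CH:5]C[CH2:7]2)c1` is a six-membered ring that carries a difluorinated phenyl group on C3. C3 is joined to C9 by a double bond, C9 to C4 by a single bond, and C4 to C5 by a second double bond. On its other side C3 is bonded to C7, a saturated carbon that bears H7. An unlabelled methylene group links C7 and C5 and closes the ring.

What has to happen to reach `Fc1cc(F)cc([C:3]2=[CH:7]C[CH2:5][CH:4]=[CH:9]2)c1`? H7-C7 breaks and H7-C5 forms. C7-C3 rises to a double bond and C9-C4 rises to a double bond. C3-C9 drops to a single bond and C4-C5 drops to a single bond. Every link between ring carbons stays in place, and the phenyl group remains on C3.

What would one expect from these structures alone? The forecaster reasoned that the hydrogen would pass from one end of the conjugated chain to the other in a cyclic shift of six electrons, and it thought that such a shift should run in a single stage. The forecaster argued that C3 stays trigonal and conjugated on both sides, so that the step should be close to thermoneutral. The forecaster judged the two carbons that exchange the hydrogen to be nearly equivalent. It reasoned that the saddle point should therefore be central, with the breaking and the forming of the two bonds to hydrogen expected to go in step. The forecaster assumed that the aryl group would perturb the cyclic array only weakly. It reasoned that the ring would have to pucker to bring the two carbons toward each other, and it expected the stretched position of the hydrogen between them to set the cost.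

Two conventions come before the path is followed. For the energies, unless something else is named, an energy here is an electronic energy at B3LYP-D3(BJ)/def2-SVP in the gas phase, and a barrier is counted from the minimum at the reactant end of the path. For the bonds, the bond orders are of Wiberg's kind, in the IAO basis.

Where does H7 stand near the reactant end? The thing to look at is its distance to each of the two carbons: 7% into the stretch of the path in which the bonds change, the electronic energy at B3LYP-D3(BJ)/def2-SVP in the gas phase stands at 21.5 kcal/mol above the minimum at the reactant end of the path; H7-C5 is 1.99 Å long (bond order 0.05), H7-C7 is 1.13 Å long (0.86).

Where is the top of the path? In the calculation the transition state comes at 50% of the stretch of the path in which the bonds change. As to its position, the blind forecast that the transition state would be central holds: judged by how far the bond changes have come, the transition state is central.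

How high is that top? The path's summit amounts to a 44.6 kcal/mol barrier in electronic energy above the minimum at the reactant end of the path at B3LYP-D3(BJ)/def2-SVP in the gas phase. A second energy on the same geometry yields a 45.2 kcal/mol barrier in electronic energy above the minimum at the reactant end of the path at ωB97M-V/def2-TZVP//B3LYP-D3(BJ)/def2-SVP in the gas phase. The blind forecast of 36.0 kcal/mol for the barrier in electronic energy above the minimum at the reactant end of the path at B3LYP-D3(BJ)/def2-SVP in the gas phase was 8.6 kcal/mol too low.

What does the product side look like? The same two distances are worth reading again beyond the summit: 71% into the stretch of the path in which the bonds change, the electronic energy at B3LYP-D3(BJ)/def2-SVP in the gas phase stands at 36.3 kcal/mol above the minimum at the reactant end of the path; H7-C5 is 1.28 Å long (bond order 0.72), H7-C7 is 1.74 Å long (0.17).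

Do the two bonds to H7 take turns? For the one that goes, H7-C7 is half changed at 48% of the stretch of the path in which the bonds change; for the one that comes, H7-C5 is half changed at 52% of that stretch. On the sequence: the blind forecast that the two bonds would change together along the path holds: along the path H7-C7 and H7-C5 change together.

Is there any halt between the two ends? The forecast that the path would run in one stage holds: the path runs in one stage.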